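Which bonds have to break in `CC(C)Oc1ccc(-[c:8]2[n:5][s:3][c:1](=O)[o:4]2)s1>>CC(C)Oc1ccc([C:8]#[N+:5][S-:3])s1.O=[C:1]=[O:4]`, and which come out changed?

As drawn, from left to right, this step is a loss of carbon dioxide from a 1,3,4-oxathiazol-2-one to a nitrile sulfide.

Two bonds have to break, C8-O4 and S3-C1, and one molecule on the left becomes two on the right. The drawing pairs up no atoms that were apart on the left, and it marks no bond as newly formed between separate atoms. C8-N5 is drawn as a triple bond on the right, and C1-O4 as a double bond.

The reactant, `CC(C)Oc1ccc(-[c:8]2[n:5][s:3][c:1](=O)[o:4]2)s1`, has two five-membered rings joined by a single bond: a thiophene and the heterocycle that reacts. Going round the heterocycle, C8 is bonded to N5, N5 to S3, S3 to C1, C1 to O4 and O4 back to C8. C1 also carries an oxygen outside the ring through a double bond, making it a carbonyl carbon. C8 is the ring atom that bears the thiophene, attached through a carbon next to the thiophene sulfur. The other carbon next to that sulfur bears an isopropoxy group, attached through its oxygen. None of the five reacting ring atoms carries a hydrogen.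

On the right stands `CC(C)Oc1ccc([C:8]#[N+:5][S-:3])s1`, the nitrile sulfide. Here C8 has the thiophene on one side and N5 on the other, N5 has a formal positive charge, and S3 is the end atom of the chain with a formal negative charge. The second product is carbon dioxide, `O=[C:1]=[O:4]`, in which C1 is double-bonded to each of its two oxygens.

One set of geometries, optimised at B3LYP-D3(BJ)/def2-SVP, serves both levels; all energies are electronic energies in the gas phase; each reaction energy is taken between the separate, relaxed molecules of the two sides. The reaction energy of this step is 13.6 kcal/mol at B3LYP-D3(BJ)/def2-SVP, 11.3 kcal/mol at B3LYP-D3(BJ)/def2-TZVP: the reaction energy shifts by -2.3 kcal/mol. Over 261 counted steps of this class, the median shift is -2.9 kcal/mol, with eight of ten between -3.2 kcal/mol and -2.2 kcal/mol; this step, one of those counted, lies inside that span. For a further step in this class, the class's rule gives its reaction energy at B3LYP-D3(BJ)/def2-TZVP as the one at B3LYP-D3(BJ)/def2-SVP less 2.9 kcal/mol, usually to within 0.7 kcal/mol, as far as that span reaches from the median; such a margin covers the move from one level to the other and says nothing of the error left at the second. Worked on this step, 13.6 kcal/mol less 2.9 kcal/mol makes 10.7 kcal/mol; at B3LYP-D3(BJ)/def2-TZVP the calculation gives 11.3 kcal/mol; the difference, 0.6 kcal/mol, is inside the margin.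

How often such an estimate holds was counted on some computed cases of the class; for further cases it may hold less often.

B3LYP-D3(BJ)/def2-TZVP puts this step's reaction energy too low: on the same geometries ωB97M-V/def2-TZVP gives +22.0 kcal/mol.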